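The bonds to be made and broken are read off the labelled reaction `C[C:8]1=[C:1](c2ccc(F)cc2)[CH2:5][N:4]=[N:6][CH2:2]1>>C[C:8]([C:1](c1ccc(F)cc1)=[CH2:5])=[CH2:2].[N:4]#[N:6]`. C5-N4 and C2-N6 break, so N4 and N6 leave the ring as dinitrogen, and N6-N4 rises to a triple bond. C5-C1 rises to a double bond, C8-C2 rises to a double bond, and C1-C8 drops to a single bond. No bond forms between atoms that were unbonded in the reactant. C5 and C2, the two methylene carbons attached to the nitrogens, become the terminal carbons of the diene, while C1 keeps the fluorophenyl group and C8 keeps the methyl group. As drawn, from left to right, this step is a retro-Diels-Alder loss of dinitrogen from a 3,6-dihydropyridazine to a diene.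

How high is the saddle point of this step? Which number does the answer take when zero-point energy, enthalpy or free energy replaces the bare electronic energy? And which number belongs to each of the other levels applied to the same geometries?

Every answer needs a stated convention: energies are given in electronic energy at ωB97M-V/def2-TZVP//B3LYP-D3(BJ)/def2-SVP in the gas phase, unless something else is named, and a barrier is counted from the reactant at its lowest located minimum. With that convention in place, the step has a 14.8 kcal/mol barrier in electronic energy above the reactant at its lowest located minimum at ωB97M-V/def2-TZVP//B3LYP-D3(BJ)/def2-SVP in the gas phase. This bare electronic value is the bottom rung of a ladder of energy kinds. Including zero-point energy gives a 13.0 kcal/mol barrier in electronic energy with zero-point energy above the reactant at its lowest located minimum at ωB97M-V/def2-TZVP//B3LYP-D3(BJ)/def2-SVP in the gas phase. Enthalpy is the next rung, with a 13.1 kcal/mol barrier in enthalpy above the reactant at its lowest located minimum at ωB97M-V/def2-TZVP//B3LYP-D3(BJ)/def2-SVP in the gas phase. The rung above it is the quantity that enters the rate constant of transition-state theory: the cost of reaching the saddle point once the thermal motion of the molecule is counted. For this step the calculation reports a 12.8 kcal/mol barrier in free energy (harmonic, 1 atm) above the reactant at its lowest located minimum at ωB97M-V/def2-TZVP//B3LYP-D3(BJ)/def2-SVP in the gas phase. With the low modes handled after Grimme, the step shows a 12.8 kcal/mol barrier in free energy (low modes after Grimme, 1 atm) above the reactant at its lowest located minimum at ωB97M-V/def2-TZVP//B3LYP-D3(BJ)/def2-SVP in the gas phase. A switch of standard state yields a 12.8 kcal/mol barrier in free energy (harmonic, 1 M) above the reactant at its lowest located minimum at ωB97M-V/def2-TZVP//B3LYP-D3(BJ)/def2-SVP in the gas phase, and that switch with the low modes after Grimme yields a 12.8 kcal/mol barrier in free energy (low modes after Grimme, 1 M) above the reactant at its lowest located minimum at ωB97M-V/def2-TZVP//B3LYP-D3(BJ)/def2-SVP in the gas phase.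

The same rungs can also be seen as shifts on the level of the geometry optimisation: going from electronic energy to electronic energy with zero-point energy at B3LYP-D3(BJ)/def2-SVP in the gas phase lowers the barrier, counted from the reactant at its lowest located minimum, by 1.9 kcal/mol, and going from electronic energy to enthalpy at B3LYP-D3(BJ)/def2-SVP in the gas phase lowers the barrier, counted from the reactant at its lowest located minimum, by 1.7 kcal/mol. For the last kind of energy on this ladder, going from electronic energy to free energy (harmonic, 1 atm) at B3LYP-D3(BJ)/def2-SVP in the gas phase lowers the barrier, counted from the reactant at its lowest located minimum, by 2.0 kcal/mol.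

The structures of the stationary points now stay untouched, and only the method applied to them changes. On the geometries optimised at B3LYP-D3(BJ)/def2-SVP, the saddle point's and those of the minima on both sides, the barrier in electronic energy above the reactant at its lowest located minimum in the gas phase comes to 11.8 kcal/mol at B3LYP-D3(BJ)/def2-SVP, 14.3 kcal/mol at M06-2X/6-31G(d), 15.8 kcal/mol at ωB97X-D/6-311+G(d,p), 15.8 kcal/mol at ωB97X-D/def2-TZVP and 14.8 kcal/mol at ωB97M-V/def2-TZVP. Each of these entries can be placed against the value of the level that supplied the geometries. In electronic energy in the gas phase, the change from B3LYP-D3(BJ)/def2-SVP to M06-2X/6-31G(d)//B3LYP-D3(BJ)/def2-SVP raises the barrier, counted from the reactant at its lowest located minimum, by 2.5 kcal/mol. In electronic energy in the gas phase, the change from B3LYP-D3(BJ)/def2-SVP to ωB97X-D/6-311+G(d,p)//B3LYP-D3(BJ)/def2-SVP raises the barrier, counted from the reactant at its lowest located minimum, by 4.0 kcal/mol, and in electronic energy in the gas phase, the change from B3LYP-D3(BJ)/def2-SVP to ωB97X-D/def2-TZVP//B3LYP-D3(BJ)/def2-SVP raises the barrier, counted from the reactant at its lowest located minimum, by 4.0 kcal/mol.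

The ring has now given way to the diene and dinitrogen. The step ends with a reaction energy of -35.6 kcal/mol in electronic energy between the minima at the two ends of the path at ωB97M-V/def2-TZVP//B3LYP-D3(BJ)/def2-SVP in the gas phase. It also carries a reaction energy of -30.5 kcal/mol in electronic energy between the minima at the two ends of the path at B3LYP-D3(BJ)/def2-SVP in the gas phase.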